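Which bonds have to be made and broken in `C[N-:4][N+:5]#[C:6]c1ccccc1.C[C:9]#[C:8]C=O>>C[n:4]1[n:5][c:6](-c2ccccc2)[c:8](C=O)[c:9]1C`, and how high is the barrier of this step?

The bonds to make are C6-C8 and N4-C9, and no bond is drawn as breaking outright. The step drawn here, read from left to right, is a 1,3-dipolar cycloaddition of a nitrile imine to an alkyne. Let us take the two partners one at a time. The nitrile imine `C[N-:4][N+:5]#[C:6]c1ccccc1` offers a chain of three reacting atoms: N4, N5 and C6. N4 carries a formal negative charge and a methyl group, and it is singly bonded to N5. N5 carries a formal positive charge and is triply bonded to C6, and C6 bears a phenyl group. The alkyne `C[C:9]#[C:8]C=O` has its triple bond between C8 and C9. C8 bears an aldehyde group, and C9 bears a methyl group. At the saddle point the reacting atoms form a ring of five atoms. What is new in the product `C[n:4]1[n:5][c:6](-c2ccccc2)[c:8](C=O)[c:9]1C` is a five-membered ring made up of N4, N5, C6, C8 and C9, and the product carries no formal charges. C6-N5 and C8-C9, each drawn triple in the reactants, are now bonds of that ring. N4 bears its methyl group between N5 and C9, and C6 bears its phenyl group between N5 and C8. C8 bears the aldehyde group between C6 and C9, and C9 bears its methyl group between C8 and N4.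

Both barriers are electronic energies in the gas phase, counted from the complex of the two partners, on geometries from B3LYP-D3(BJ)/def2-SVP. This step's barrier reads 10.3 kcal/mol at B3LYP/def2-SVP and 8.3 kcal/mol at B3LYP-D3(BJ)/def2-SVP, a move by -2.0 kcal/mol. In its class 121 steps are computed alike, median move -1.9 kcal/mol; eight of ten are found in the span from -2.8 kcal/mol to 0.0 kcal/mol: this step lies inside that span. For a next step computed alike expect the barrier at B3LYP-D3(BJ)/def2-SVP within 1.9 kcal/mol of its barrier at B3LYP/def2-SVP plus the class's median: the sum lay that near in eight of ten or more of the steps counted. Before anything is added, this step's two barriers stand 2.0 kcal/mol apart; adding the median gives 8.4 kcal/mol and leaves 0.1 kcal/mol: within the allowance. This step is one of the 121 steps counted.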